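Notes to self on the methane loss from `C[CH2:1][NH:6][CH:9]([CH3:5])O`. The bonds that change as drawn: C9-C5 breaks, C1-H1 breaks, and C5-H1 forms. With labels the whole thing is `C[CH2:1][NH:6][CH:9](O)[CH3:5]>>C/[CH:1]=[NH+:6]/[CH-:9]O.[CH4:5]`.

Reading the drawn structures. C9 carries the hydroxyl group, the methyl carbon C5 and the nitrogen N6. On the other side of N6 sits C1, which holds H1 and a methyl group of its own. The methyl carbon C5 leaves C9 and picks up H1 from C1, and the two depart as methane, `[CH4:5]`. What stays is `C/[CH:1]=[NH+:6]/[CH-:9]O`: in the drawing C1-N6 rises to a double bond, N6 carries a formal positive charge and C9 a formal negative one, with the hydroxyl group still on C9. Two bonds break and one forms, all in the same step. At the saddle point the reacting atoms C9, C5, H1, C1 and N6 make a ring of five atoms.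

How the energies are set up: the saddle point and the minima on both sides were optimised at B3LYP-D3(BJ)/def2-SVP, and every other level is a single point on those geometries. Convention for these notes: what follows is electronic energy at B3LYP-D3(BJ)/def2-SVP in the gas phase wherever nothing else is named, with each barrier counted from the minimum at the reactant end of the path.

The open questions. How high is the barrier for this step? What does the product side cost? How far does the answer depend on the level named with it?

At the geometry's own level the saddle point stands for a barrier in electronic energy above the minimum at the reactant end of the path at B3LYP-D3(BJ)/def2-SVP in the gas phase that comes to 81.9 kcal/mol. For the product side I note a 52.5 kcal/mol reaction energy in electronic energy between the minima at the two ends of the path at B3LYP-D3(BJ)/def2-SVP in the gas phase.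

Next, the same functional and basis set with the dispersion term left off. Here the step has a barrier in electronic energy above the minimum at the reactant end of the path at B3LYP/def2-SVP//B3LYP-D3(BJ)/def2-SVP in the gas phase that comes to 82.5 kcal/mol, and the products come with a 51.6 kcal/mol reaction energy in electronic energy between the minima at the two ends of the path at B3LYP/def2-SVP//B3LYP-D3(BJ)/def2-SVP in the gas phase. On the dispersion term itself: at B3LYP-D3(BJ)/def2-SVP, in electronic energy, the D3(BJ) dispersion term moves the barrier, counted from the minimum at the reactant end of the path, by 0.6 kcal/mol, which counts as about the same.

Then the next level in the set. The calculation finds a barrier in electronic energy above the minimum at the reactant end of the path at M06-2X/def2-TZVP//B3LYP-D3(BJ)/def2-SVP in the gas phase that comes to 90.2 kcal/mol. Against the geometry's own level, going from B3LYP-D3(BJ)/def2-SVP to M06-2X/def2-TZVP//B3LYP-D3(BJ)/def2-SVP, in electronic energy in the gas phase, raises the barrier, counted from the minimum at the reactant end of the path, by 8.3 kcal/mol. The products are reached with a 59.3 kcal/mol reaction energy in electronic energy between the minima at the two ends of the path at M06-2X/def2-TZVP//B3LYP-D3(BJ)/def2-SVP in the gas phase.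

One level remains. The single points yield a barrier in electronic energy above the minimum at the reactant end of the path at ωB97M-V/def2-TZVP//B3LYP-D3(BJ)/def2-SVP in the gas phase that comes to 90.6 kcal/mol. The product side shows a 61.3 kcal/mol reaction energy in electronic energy between the minima at the two ends of the path at ωB97M-V/def2-TZVP//B3LYP-D3(BJ)/def2-SVP in the gas phase. As for the shift, going from B3LYP-D3(BJ)/def2-SVP to ωB97M-V/def2-TZVP//B3LYP-D3(BJ)/def2-SVP, in electronic energy in the gas phase, raises the barrier, counted from the minimum at the reactant end of the path, by 8.7 kcal/mol.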